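I start with what is drawn. The reactant is `CO[C:2](=[CH2:3])[O:6][CH2:5]/[CH:7]=[CH:4]/Cl`. C2 carries a methoxy group and the ring-to-be oxygen O6, and it is doubly bonded to the methylene C3. O6 is tied to the methylene C5. C5 sits next to C7, and C7 is doubly bonded to C4. C4 bears the chlorine.

Now the product, `CO[C:2]([CH2:3][C@H:4](Cl)[CH:7]=[CH2:5])=[O:6]`. C3-C4 forms. O6-C5 breaks. C2-O6 rises to a double bond, and C5-C7 rises to a double bond. C3-C2 drops to a single bond, and C7-C4 drops to a single bond. The six reacting atoms make a ring of six atoms at the transition state, and its shape is a boat. I commit to that and move on.

What would one say without a computer? The forecaster reasoned that the methoxy group on C2 should make the shift easier than in an unsubstituted allyl vinyl ether. It thought that the oxygen lone pairs would steady positive character growing at C2. The chlorine on C4 was expected to pull both ways, so its net effect on the barrier should be small. The forecaster argued that the boat should cost extra over a chair, from eclipsing and from poorer orbital alignment. It reasoned that this penalty should be added to a chair-like barrier. For the reaction energy, the forecaster reasoned that a strong carbonyl bond would replace a weaker carbon-carbon double bond. It thought that a new carbon-carbon single bond would be traded for a carbon-oxygen single bond. The move of chlorine from a vinylic to a saturated allylic carbon was expected to trim the gain slightly. The step should run strongly downhill.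

Before any energy I fix the convention: unless something else is named, an energy here is an electronic energy at ωB97M-V/def2-TZVP on geometries from B3LYP-D3(BJ)/def2-SVP in the gas phase, and a barrier is counted from the reactant at its lowest located minimum.

The calculation finds a barrier in electronic energy above the reactant at its lowest located minimum at ωB97M-V/def2-TZVP//B3LYP-D3(BJ)/def2-SVP in the gas phase that comes to 28.4 kcal/mol. On the height of the saddle point, the blind forecast of 29.0 kcal/mol for the barrier in electronic energy above the reactant at its lowest located minimum at ωB97M-V/def2-TZVP//B3LYP-D3(BJ)/def2-SVP in the gas phase was 0.6 kcal/mol too high, which counts as a hit.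

Across the two sides I get a reaction energy of -36.7 kcal/mol in electronic energy between the separate, relaxed molecules of the two sides at ωB97M-V/def2-TZVP//B3LYP-D3(BJ)/def2-SVP in the gas phase. The blind forecast of -26.0 kcal/mol for the reaction energy in electronic energy between the separate, relaxed molecules of the two sides at ωB97M-V/def2-TZVP//B3LYP-D3(BJ)/def2-SVP in the gas phase was 10.7 kcal/mol too high.

Same saddle point, other levels. Side by side, the barrier in electronic energy above the reactant at its lowest located minimum in the gas phase, always with the saddle point and the minima on both sides as optimised at B3LYP-D3(BJ)/def2-SVP, comes to 22.7 kcal/mol at B3LYP-D3(BJ)/def2-SVP, 24.2 kcal/mol at B3LYP/6-31G(d), 25.7 kcal/mol at PBE0-D3(BJ)/def2-SVP, 27.6 kcal/mol at ωB97X-D/6-311+G(d,p) and 28.4 kcal/mol at ωB97M-V/def2-TZVP.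

I take the shifts one at a time against the geometry's own level. In electronic energy in the gas phase, the change from B3LYP-D3(BJ)/def2-SVP to B3LYP/6-31G(d)//B3LYP-D3(BJ)/def2-SVP raises the barrier, counted from the reactant at its lowest located minimum, by 1.6 kcal/mol. In electronic energy in the gas phase, the change from B3LYP-D3(BJ)/def2-SVP to PBE0-D3(BJ)/def2-SVP//B3LYP-D3(BJ)/def2-SVP raises the barrier, counted from the reactant at its lowest located minimum, by 3.0 kcal/mol. In electronic energy in the gas phase, the change from B3LYP-D3(BJ)/def2-SVP to ωB97X-D/6-311+G(d,p)//B3LYP-D3(BJ)/def2-SVP raises the barrier, counted from the reactant at its lowest located minimum, by 4.9 kcal/mol.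

The medium comes at the end. For toluene, going from the gas phase to a conductor-like polarizable continuum model of toluene at B3LYP-D3(BJ)/def2-SVP, in electronic energy, moves the barrier, counted from the reactant at its lowest located minimum, by 0.4 kcal/mol, which counts as about the same. With the other model, going from the gas phase to the SMD (solvation model based on density) continuum model of toluene at B3LYP-D3(BJ)/def2-SVP, in electronic energy, moves the barrier, counted from the reactant at its lowest located minimum, by 0.5 kcal/mol, which counts as about the same. For acetonitrile, going from the gas phase to a conductor-like polarizable continuum model of acetonitrile at B3LYP-D3(BJ)/def2-SVP, in electronic energy, moves the barrier, counted from the reactant at its lowest located minimum, by 0.8 kcal/mol, which counts as about the same. Going from the gas phase to the SMD (solvation model based on density) continuum model of acetonitrile at B3LYP-D3(BJ)/def2-SVP, in electronic energy, moves the barrier, counted from the reactant at its lowest located minimum, by 0.6 kcal/mol, which counts as about the same.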